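`C[Si](C)(C)[c:8]1c(=O)o[cH:9][cH:7][cH:2]1.FC(F)[C:3]#[CH:6]>>C[Si](C)(C)[C@@:8]12C(=O)O[C@@H:9]([CH:7]=[CH:2]1)[CH:6]=[C:3]2C(F)F`

`C[Si](C)(C)[c:8]1c(=O)o[cH:9][cH:7][cH:2]1.[CH:3]#[CH:6]>>C[Si](C)(C)[C@:8]12C(=O)O[C@H:9]([CH:7]=[CH:2]1)[CH:6]=[CH:3]2`

The pair shown is made of two reactions of a single class: from left to right as drawn, a Diels-Alder reaction of a 2-pyrone with an alkyne each time.

Same in both members: the left-hand side has the pyrone `C[Si](C)(C)[c:8]1[cH:2][cH:7][cH:9]oc1=O` and an alkyne, two separate molecules, and the right-hand side is one molecule. The pyrone is a six-membered ring with one ring oxygen and a carbonyl carbon beside that oxygen. Its trimethylsilyl group stands on C8, the ring carbon on the other side of the carbonyl; C9 is the ring carbon bound to the ring oxygen. The alkyne's triple bond is C3-C6.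

Two bonds form, C8-C3 and C9-C6, and these are the bonds the right-hand side has that the left-hand side has not. No bonded pair of atoms on the left-hand side is separated on the right-hand side. C8-C2 drops to a single bond, and C7-C9 drops to a single bond. C2-C7 rises to a double bond. C3-C6 is triple on the left-hand side and double on the right-hand side. On the right-hand side C8 and C9 are bridgeheads, linked by three two-atom bridges: C2-C7, C3-C6, and the carbonyl carbon with the ring oxygen.

The one changed group stands on C3. In the difluoromethyl member C3 carries a difluoromethyl group, and in the hydrogen member a hydrogen atom, on both sides of each reaction. That puts the group on an atom whose bonds change: on the left-hand side at one end of the triple bond, on the right-hand side on the carbon bonded to C8, with C6 as its double-bond partner.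

The structures of reactants and products were optimised once, at B3LYP-D3(BJ)/def2-SVP, and their harmonic frequencies come from that level too; a reaction energy is, for both members, the difference between the separate, relaxed molecules of the two sides, left-hand side subtracted from right-hand side; the four reaction energies are computed at B3LYP-D3(BJ)/def2-SVP for the gas phase; two reaction energies within 1.0 kcal/mol of each other are too close to call; otherwise the more negative one is named as the lower; in the free energies the temperature is 298.15 K and each molecule is an ideal gas at 1 atm; a product that is one molecule has less free motion than the two reactants had, and only the free energy counts that loss of entropy. In electronic energy the difluoromethyl member shows a reaction energy of -38.9 kcal/mol, the hydrogen member one of -34.8 kcal/mol; the two differ by 4.1 kcal/mol, with the difluoromethyl member the lower. Taken in free energy, the reaction energy is -20.0 kcal/mol in the difluoromethyl member's case and -18.9 kcal/mol in the hydrogen member's; the difluoromethyl member's reaction energy is the lower of the two, by 1.1 kcal/mol. On paper, the hydrogen member's reaction forwards and the difluoromethyl member's backwards add up to an exchange, whose energy is the hydrogen member's reaction energy less the difluoromethyl member's. As the kind of energy changes, the difluoromethyl member's reaction energy shifts by +18.9 kcal/mol, the hydrogen member's by +15.9 kcal/mol; the difference reads +4.1 kcal/mol in electronic energy and +1.1 kcal/mol in free energy and so changes by 3.0 kcal/mol. For 533 pairs from 315 reactions of the class, signs aside, the median is 17.9 kcal/mol for a reaction energy's shift and 0.6 kcal/mol for a difference's change, and 1.9 kcal/mol bounds the change in eight pairs out of ten; of 414 pairs with a lower member in electronic energy, that member is still the lower in free energy in 359, the other one in 2, and the call is too close in 53; that count includes this pair. If the pair is a new one of this class, take the difference as it stands in electronic energy and use that value in free energy: eight pairs out of ten stay within 1.9 kcal/mol; the ranking is kept in 359 of 414 ranked pairs; one reaction energy alone shifts by 17.9 kcal/mol in the median, at least double the 0.6 kcal/mol of a difference; agreement between the two settings is counted; the accuracy of the harmonic treatment is a separate matter. In this pair the difference changes by 3.0 kcal/mol, outside the rule's 1.9 kcal/mol; the difluoromethyl member stays the lower member, in electronic energy and in free energy.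

How often such an estimate holds was counted on some computed cases of the class; for further cases it may hold less often.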